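`[C:3]([NH:2][c:6]1sc2CCCCc2c1C(=O)N)(=[O:1])[c:5]1[cH:4]cc(C)s1`

Look first at what flanks C3-N2: C3 carries O1 and a methylthiophene ring through C5, and N2 carries H2 and a second thiophene ring through C6. That second ring holds a primary carboxamide on the carbon beside C6 and is fused to a saturated six-membered carbocycle.

`[C:3]([NH:2][c:6]1sc2CCCCc2c1C(=O)N)(=[O:1])[c:5]1[cH:4]cc(C)s1`

The moving part is C3-N2. The motion is a turn around the carbon-nitrogen bond in an N-aryl amide. H2 and C6 trade places: H2 is on the side of O1 at the start, C6 at the end. Both geometries and energies come from OrbMol v2, a neural network potential.

The forecaster read the start as the unusual arrangement of a secondary amide and judged the end clearly lower in energy. The forecaster counted the relief of crowding between the rings, an attractive contact between O1 and the ring sulfur beside C6, and better alignment of the dipoles, all in favour of the end. The hydrogen bond from H2 to the oxygen of the primary carboxamide was taken to exist at both ends, as it depends on rotation about N2-C6 and not on the moving axis, and it added little to the difference. A repulsive penalty in the start, with O1 near that same carboxamide oxygen, pushed the estimate further downhill. The barrier was traced to breaking the donation of the nitrogen lone pair into the carbonyl, a donation already diluted by the electron-accepting ring on N2 and the thiophene on C3. Starting from the higher form, the forecaster took off part of that cost. At the saddle point the forecaster pictured the lost double-bond character stretching C3-N2, with N2 pyramidal.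

Here is what the calculation found. Energies are gas-phase electronic energy, measured from the starting form. The computation shows a climb of 5.6 kcal/mol to the saddle point. The path was traced from a single initial conformer. For the barrier the guess came to 12.5 kcal/mol, 6.9 kcal/mol too high. Only one of the two paths over the top was computed. The step ends 10.4 kcal/mol below its start. The guess of -6.5 kcal/mol for end minus start was 3.9 kcal/mol too high. The profile also carries a return barrier of 16.0 kcal/mol. The potential imitates ωB97M-V with def2-TZVPD.

Now the shape, starting from the axis itself. C3-N2 reads 1.44 Å at the saddle point, against 1.38 Å at the start and 1.37 Å at the end. For the axis at the saddle point the guess stood at 1.43 Å, 0.01 Å too short. The sum of the three bond angles at N2 is 359° at the start, about 345° at the saddle and 360° at the end. The dihedral angle O1-C3-N2-H2 reads 69° at the transition state, against about 15° at the start and about 180° at the end. At the transition state the torsion angle O1-C3-N2-C6 comes to -68°; it is about -150° at the start and about 0° at the end. At the transition state H2 and C6 straddle the carbonyl plane and lean toward O1. At the start C3-O1 is 1.21 Å, at the saddle point 1.20 Å, at the end 1.22 Å.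

Now look at the acyl side of the molecule, where the methylthiophene ring hangs on C3. C5-C3 turns as well on the way. At the start the tilt about C5-C3, counted from flat, is about 50°, at the saddle point about 0°, at the end about 0°. At the start C3-C5 is 1.49 Å, at the transition state 1.46 Å, at the end 1.48 Å.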